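The groups on and next to the reacting atoms can be read straight off the drawing: `C#[C:3][C:5](C)(N)[C-:8]=[NH2+:4]>>C#[C:3]/[C:8]([NH2:4])=[C:5](\C)N`. The steps of one class all share one pattern of changing bonds between the same elements; in this step a carbon-carbon bond forms, a carbon-carbon bond breaks, a carbon-carbon single bond becomes a double bond and a carbon-nitrogen double bond becomes a single bond; the members are steps that start from one molecule, taken from a public data set and computed anew. Of a structure only the changing bonds, and which of them have an atom in common, decide on membership; 10 non-hydrogen atoms is the largest member's size.

The reactant is a small open-chain molecule built round C5, a saturated carbon with four different substituents: a methyl group, an amino group, the alkyne carbon C3 and the carbon C8. C3 is the inner carbon of a terminal alkyne, and its triple bond runs out to a carbon that bears one hydrogen. C8 has two neighbours as drawn, C5 and N4, and it carries a formal negative charge. N4 bears two hydrogens and a formal positive charge, and it is joined to C8 by a double bond. The molecule as a whole is neutral. In the step the alkynyl unit shifts from C5 to its neighbour C8: C8-C3 forms and C5-C3 breaks. At the saddle point C3, C5 and C8 form a three-membered ring, and N4 lies outside it. C8-N4 drops to a single bond and C8-C5 rises to a double bond. The product is an open-chain alkene with no formal charges: C8 now bears the alkynyl group and the amino group of N4, and C5 bears the methyl group and its amino group.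

Electronic energies in the gas phase, barriers from the minimum at the reactant end of the path; both levels on geometries from B3LYP-D3(BJ)/def2-SVP. This step's barrier is 23.1 kcal/mol at B3LYP/def2-SVP and 23.3 kcal/mol at B3LYP-D3(BJ)/def2-SVP: it moves by +0.2 kcal/mol. The class's own record, 137 steps computed alike: a median move of +0.2 kcal/mol, eight of ten from -0.4 kcal/mol to +0.6 kcal/mol: this step lies inside that span. In the median the class hardly moves, by +0.2 kcal/mol: what matters is the allowance; for a next step computed alike expect the barrier at B3LYP-D3(BJ)/def2-SVP within 0.6 kcal/mol of its barrier at B3LYP/def2-SVP plus the class's median: the sum lay that near in eight of ten or more of the steps counted. This step's own barriers, 23.1 kcal/mol at B3LYP/def2-SVP and 23.3 kcal/mol at B3LYP-D3(BJ)/def2-SVP, differ by 0.2 kcal/mol; the class's median added gives a sum of 23.3 kcal/mol, 0.0 kcal/mol away: within the allowance. This step belongs to the 137 steps counted.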